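`FC(F)(F)[C:9]1=[C:5](C(F)(F)F)[C@:3]2(C3OCCO3)O[C@H:8]1[CH:6]=[CH:7]2>>FC(F)(F)[C:9]#[C:5]C(F)(F)F.C1COC([c:3]2o[cH:8][cH:6][cH:7]2)O1`

`Fc1cccc([C@:3]23O[C@H:8]([CH:6]=[CH:7]2)[C:9](C(F)(F)F)=[C:5]3C(F)(F)F)c1>>Fc1cccc(-[c:3]2o[cH:8][cH:6][cH:7]2)c1.FC(F)(F)[C:9]#[C:5]C(F)(F)F`

The two reactions drawn here belong to one class: read from left to right, each is a retro-Diels-Alder loss of an alkyne from a 7-oxanorbornadiene to a furan.

The same bicycle stands at the centre of the 1,3-dioxolan-2-yl member and the 3-fluorophenyl member. Its bridgehead carbons are C3 and C8, and three bridges join them: a single oxygen, the C7-C6 pair, drawn with a double bond, and the C9-C5 pair, also drawn with a double bond. C5 and C9 each carry a trifluoromethyl group, and C8, C6 and C7 each carry a hydrogen.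

In both reactions two bonds break, C3-C5 and C8-C9, and no new bond joins atoms that were apart. The C9-C5 pair leaves as an alkyne, its double bond now a triple bond, with a trifluoromethyl group on each end. In the remaining ring, C3-C7 rises to a double bond, C6-C8 rises to a double bond, and C7-C6 drops to a single bond. The oxygen stays bonded to C3 and C8. That ring has five members and is a furan.

The one group that changes sits directly on C3, an atom that loses a bond. In the 1,3-dioxolan-2-yl member, this group is a saturated five-membered ring with two oxygens, attached through the carbon between them. In the 3-fluorophenyl member, it is a benzene ring with fluorine meta to the point of attachment. Each member gives the same alkyne and a furan that keeps its own group on C3.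

One set of geometries, from B3LYP-D3(BJ)/def2-SVP, serves both kinds of energy, and the harmonic frequencies come from there too; gaps of 1.0 kcal/mol or less are left uncalled; every barrier below is computed at B3LYP-D3(BJ)/def2-SVP in the gas phase; the two barriers have the same kind of zero: the reactant at its lowest located minimum; 298.15 K and 1 atm, ideal gas, are the conditions of the free energies.

In electronic energy one finds a barrier of 34.3 kcal/mol for the 1,3-dioxolan-2-yl member and of 28.6 kcal/mol for the 3-fluorophenyl member; between the two lies a gap of 5.7 kcal/mol, the 3-fluorophenyl member being the lower.

In free energy, the 1,3-dioxolan-2-yl member has a barrier of 30.9 kcal/mol and the 3-fluorophenyl member one of 25.6 kcal/mol, a gap of 5.3 kcal/mol with the 3-fluorophenyl member as the lower.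

Between electronic energy and free energy the two barriers move by -3.4 kcal/mol (the 1,3-dioxolan-2-yl member) and -3.0 kcal/mol (the 3-fluorophenyl member); the gap, the 3-fluorophenyl member's barrier less the 1,3-dioxolan-2-yl member's, goes from -5.7 kcal/mol to -5.3 kcal/mol: a move of 0.4 kcal/mol.

With 202 pairs of 157 reactions of this class counted, a barrier's move has a median size of 3.7 kcal/mol, a gap's move one of 0.2 kcal/mol, and eight of ten gaps move by no more than 0.5 kcal/mol; counted over the 95 pairs whose gap is called in electronic energy: the same order in free energy in 82, the other order in none, too close to call in 13; this pair is among those counted.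

When a further pair of the class is taken up, what the gap is in electronic energy serves as the estimate in free energy, and eight of ten stay within 0.5 kcal/mol of that; the barriers themselves move at least twice as far: 3.7 kcal/mol in the median against 0.2 kcal/mol; how true the harmonic treatment is lies outside these numbers.

This pair's own move of the gap, 0.4 kcal/mol, lies within the 0.5 kcal/mol that covers eight cases of ten; the pair's order holds: the 3-fluorophenyl member has the lower barrier in electronic energy and in free energy.

How often such an estimate holds was counted on some computed cases of the class; for further cases it may hold less often.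

Outside that comparison, on the same geometries, the more reliable ωB97M-V/def2-TZVP gives electronic barriers of 39.9 kcal/mol for the 1,3-dioxolan-2-yl member and 35.7 kcal/mol for the 3-fluorophenyl member.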